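How far along its path does the saddle point of this step lie, and does the step go with the others of its class?

Let us begin with the groups, taking the step as drawn: `CC[C:1](C)=[C:9]=O.CC(C)[CH:7]=[O:6]>>CC[C@:1]1(C)[C:9](=O)[O:6][C@H:7]1C(C)C`. Two molecules stand on the left. In the ketene, C1 carries an ethyl group and a methyl group, and a double bond joins it to C9. C9 has another double bond, to an oxygen atom that bears no label, and it carries nothing else. C1 has no hydrogen atom of its own, and the carbon next to it on the ethyl group is a methylene carbon. In the other molecule, C7 carries one hydrogen atom and an isopropyl group, and a double bond joins it to O6. The carbon next to C7 is a branching point: it holds two methyl groups and one hydrogen atom. So the two carbons that become bonded differ as drawn: C1 bears two carbon groups, while C7 bears one carbon group and one hydrogen atom. The step drawn here, read from left to right, is a [2+2] cycloaddition of a ketene with a carbonyl compound to a beta-lactone.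

Now go through the change atom by atom. Two bonds form. The new bond C1-C7 joins the carbon with the ethyl and methyl groups to the carbon with the isopropyl group. The new bond C9-O6 joins the central carbon of the ketene to the oxygen of the carbonyl compound. C1-C9 drops to a single bond, and C7-O6 drops to a single bond. Walk around the new connections and you pass C1, C9, O6 and C7, then arrive at C1 again. That walk traces a four-membered ring in the product. C9 keeps its unlabelled oxygen, still by a double bond, so the ring holds a carbonyl group. The ethyl and methyl groups stay on C1, and the isopropyl group and the hydrogen atom stay on C7. C1 now has four carbon neighbours: the ethyl group, the methyl group, C9 and C7. C7 has the isopropyl group, its hydrogen atom, O6 and C1 as neighbours, and both of these atoms are drawn as stereocentres. Every atom of the two molecules stays in the product. Those are the structures at the two ends of the path.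

At B3LYP-D3(BJ)/def2-SVP in the gas phase: electronic energies, counted from the complex of the two partners; a bond's progress is the share made of its change in Wiberg bond order between the path's two ends. 27.4 kcal/mol up to the saddle point, -29.0 kcal/mol from end to end of the path. At the saddle point C1-C7 measures 2.35 Å (bond order 0.29) and C9-O6 measures 1.83 Å (bond order 0.41). At the saddle point the two forming bonds have come 34% of their way on the mean; its class, 342 steps computed alike, has a median of 34%, with eight of ten from 29% to 41%: this step lies inside that span. Of these steps the half with a reaction energy of -30.7 kcal/mol or under has its saddle points at a median of 32%, the other half at 36%: 4 points apart, the more downhill half the less far along, but step by step the tie is weak (a correlation of +0.33 between reaction energy and progress; under +0.50): in this class the two halves do not part clearly; this step is of the less downhill half. The 87 classes computed alike, cut in three by their median reaction energies: in the most downhill third (-107.9 kcal/mol to -31.5 kcal/mol) the classes' saddle points lie at a median of 27%, in the middle third at 39%, in the third at the uphill end (-9.5 kcal/mol to +39.7 kcal/mol) at 51%; this step's class, at -30.7 kcal/mol, is of the middle third; for related steps textbooks know this direction, the more downhill the earlier the saddle point, as the Hammond postulate. Eight of ten or more of the steps of this step's class keep within 7 points of its median; allow for as much on a next step of the class.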